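How high is the barrier when the thienyl group leaves boron for palladium? The drawing sets out the step: `[Pd+:4]([c:6]1c(OC)cc(C[S@+]([O-])c2[nH]c3c(csc3)n2)nc1)(<-[OH:1][B-:5](O)(O)[c:2]1sccc1)<-[P:3](C(C)(C)C)(C(C)(C)C)c1ccccc1-c1ccccc1>>[Pd:4]([c:2]1cccs1)([c:6]1cnc(cc1OC)C[S@+]([O-])c1[nH]c2c(csc2)n1)(<-[P:3](C(C)(C)C)(c1c(cccc1)-c1ccccc1)C(C)(C)C)<-[OH:1][B:5](O)O`

The step is an aryl transfer from boron to palladium (a transmetalation). Pd4 carries the pyridine ring at C6, whose neighbouring ring carbon bears a methoxy group, and O1 of a boronate gives both electrons to the metal. The phosphine is biphenylyl di-tert-butylphosphine, bound through P3. B5 holds O1, further hydroxy groups and the thienyl ring. At the start C2 is bound to B5 and already reaches the fourth site on Pd4. Behind energies and structures stands OrbMol v2 (a neural network potential).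

The forecaster read the palladium as a cationic, electrophilic centre and saw C2 already leaning onto Pd4, with most of the reorganisation paid for at the start. It pictured a slide of C2 from boron to palladium, with the ring of Pd4, O1, B5 and C2 kept intact and B5 moving toward a planar geometry as that ring opened. The electron-rich thienyl group seemed a good nucleophile, its pi system able to support the ipso carbon while it bridged the centres, and this argued for a low barrier, with some cost from the tert-butyl groups pressing in. The forecaster placed the saddle point early to mid-way, with the forming contact already almost a bond. It then weighed the end of the step, where the charge separation collapsed into a neutral diaryl palladium holding neutral boric acid through O1, and a strong metal-carbon bond replaced a weak boron-carbon bond. Against this it set C2 ending opposite the phosphine and O1 held only weakly opposite C6, and it settled on a solid but not huge exothermicity.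

Values are gas-phase electronic energy, measured from the starting minimum, except where stated. The computation yields a 5.4 kcal/mol barrier in electronic energy. The barrier is that of one starting conformer. The guess for the barrier in electronic energy, 9.0 kcal/mol, came out 3.6 kcal/mol too high. The same profile returns 4.2 kcal/mol as the free energy of activation at 298 K (low modes treated after Grimme). The step ends 10.5 kcal/mol below its start in electronic energy, and the free energy of the step at 298 K comes to -12.6 kcal/mol. The forecast of -15.0 kcal/mol for the end minus the start in electronic energy ended up 4.5 kcal/mol too low. The potential was fitted to ωB97M-V/def2-TZVPD. The bond Pd4-C2 is completed, and C2-B5 is lost. Pd4-C2 is 2.29 Å in the first minimum, 2.12 Å in the transition structure and 2.02 Å in the second minimum. For the forming bond at the saddle point the forecast stood at 2.15 Å, 0.03 Å too long. C2-B5 is 1.68 Å in the first minimum and 1.99 Å in the transition state. On the breaking bond at the saddle point the forecaster gave 1.90 Å, which is 0.09 Å too short. At the saddle point C2 stands opposite P3, and O1 opposite C6. B5-O1 is 1.54 Å in the first minimum, 1.48 Å in the transition structure and 1.39 Å in the second minimum, and in the first minimum Pd4-P3 is 2.33 Å, at the saddle point 2.39 Å, in the second minimum 2.48 Å. In the first minimum the angle Pd4-C2-B5 is 88°, at the saddle point 83°. No further arrangement of the groups round palladium was computed.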